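`C[N:1]=[N+:4]=[N-:7].C[C:3](C)=[CH:5]C=O`

The ring in which the bonds change has five atoms, N1, N4, N7, C5 and C3, and the step that closes it is drawn as `C[N:1]=[N+:4]=[N-:7].C[C:3](C)=[CH:5]C=O>>C[N:1]1[N:4]=[N:7][C@H:5](C=O)[C:3]1(C)C`. The step drawn here, read from left to right, is a 1,3-dipolar cycloaddition of an azide to an alkene. Two molecules stand on the left. The azide `C[N:1]=[N+:4]=[N-:7]` is methyl azide, a chain of three nitrogen atoms: N1 carries the methyl group, N4 a formal positive charge and the terminal N7 a formal negative charge. The alkene `C[C:3](C)=[CH:5]C=O` is an unsaturated aldehyde with a double bond between C3 and C5. Two methyl groups sit on C3, and C5 bears one hydrogen and the formyl group. One molecule stands on the right, the triazoline `C[N:1]1[N:4]=[N:7][C@H:5](C=O)[C:3]1(C)C`, which carries no formal charges. Two bonds are new there. N1-C3 forms between the methyl-bearing nitrogen and the carbon with the two methyl groups, and N7-C5 forms between the terminal nitrogen and the carbon with the formyl group. C3-C5 drops to a single bond, and N1-N4 drops to a single bond. C3 is a quaternary carbon in the product, and C5 is a stereocentre drawn in one configuration. The transition state is s-cis: the carbonyl group on C5 has its oxygen on the same side of its bond to C5 as the double bond C3-C5. A single level serves throughout, B3LYP-D3(BJ)/def2-SVP in the gas phase, for geometries and harmonic frequencies too; in this class two molecules become one; both reaction energies are differences between the separate, relaxed molecules of the two sides, product side less reactant side. For this step the calculation gives a reaction energy of -22.7 kcal/mol in electronic energy and of -18.9 kcal/mol with zero-point energy: its correction is +3.8 kcal/mol. Joining two molecules into one turns part of their free motion into vibrations; each vibration holds zero-point energy even at absolute zero, and the product side carries more of that energy. For the 22,029 computed steps of whatever class in which two molecules become one, the largest with 28 non-hydrogen atoms, the median of the corrections is +4.5 kcal/mol and four in five fall between +3.4 kcal/mol and +5.6 kcal/mol; so a step of no known class is estimated by its electronic reaction energy plus 4.5 kcal/mol, with 1.1 kcal/mol as the margin. That count is mostly of cycloadditions, though, and a whole class of any kind can lie outside its margin. For the 636 steps counted in this class alone the correction has a median of +4.0 kcal/mol and spans +3.6 kcal/mol to +4.5 kcal/mol in four cases of five; this step lies inside that range. The reaction energy with zero-point energy of a further step of this class is estimated by its electronic reaction energy plus 4.0 kcal/mol, the margin being 0.5 kcal/mol, as far as that range reaches from the median; neither margin says how accurate a reaction energy is at this level: each measures the spread of the correction. The coarser rule, worked on this step, gives -18.2 kcal/mol where the calculation has -18.9 kcal/mol: 0.7 kcal/mol apart, inside the coarser rule's margin of 1.1 kcal/mol. By the class's rule the estimate is -22.7 kcal/mol plus 4.0 kcal/mol, or -18.7 kcal/mol: a gap of 0.2 kcal/mol to the computed -18.9 kcal/mol, inside that rule's margin of 0.5 kcal/mol; of the two the class's rule lands nearer.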